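When the acetyl group on this cyclopentadiene moves, does it go towards the fluorophenyl group or away from it, and how high is each barrier?

Let us begin with the drawing, `C[C:8](=O)[C@@:5]1(C)[CH:1]=[CH:6][C:4](c2ccccc2F)=[CH:3]1`. The ring has five carbons. C5 is the quaternary one: it carries a methyl group and an acetyl group, and the carbonyl carbon of that acetyl group is C8. C5 has two ring neighbours, C1 and C3. C3 is bonded to C4, and C4 bears the fluorophenyl group. C1 is bonded to C6, which carries a hydrogen and no substituent. The two double bonds of the ring are C1-C6 and C3-C4.

The acetyl group can move to either neighbour of C5, and that gives us a fork. Whichever way it goes, C8-C5 breaks.

One branch is the shift to the remote carbon, `C[C:8](=O)[C@@:5]1(C)[CH:1]=[CH:6][C:4](c2ccccc2F)=[CH:3]1>>C[C:8](=O)[C@@H:1]1[C:5](C)=[CH:3][C:4](c2ccccc2F)=[CH:6]1`. On this branch the new bond C8-C1 forms, C5-C3 and C6-C4 rise to double bonds, and C1-C6 and C4-C3 drop to single bonds. Its product is `CC(=O)[C@H]1C=C(c2ccccc2F)C=C1C`.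

The other branch is the shift towards the group, `C[C:8](=O)[C@@:5]1(C)[CH:1]=[CH:6][C:4](c2ccccc2F)=[CH:3]1>>C[C:8](=O)[C@H:3]1[C:5](C)=[CH:1][CH:6]=[C:4]1c1ccccc1F`. Here the new bond C8-C3 forms, C5-C1 and C4-C6 rise to double bonds, and C3-C4 and C6-C1 drop to single bonds. Its product is `CC(=O)[C@H]1C(C)=CC=C1c1ccccc1F`.

Now, what might one look for in the structures alone? The forecaster pictured C8 bridging C5 and the receiving carbon. The other three ring carbons should then behave like an allyl fragment. The forecaster reasoned that the shift towards the group would leave C1, C6 and C4 as that fragment. The aryl ring should then sit on an end carbon and delocalize the developing character. The forecaster reasoned that the remote shift would leave C3, C4 and C6 instead. The aryl ring should then sit on the central carbon at a node and help much less. The forecaster thought that the acetyl group arriving at C3 would pay some penalty from the neighbouring aryl ring. The forecaster judged that this penalty would count for less than the conjugation. The forecaster expected that the shift towards the group would have the lower barrier. It guessed a size for that gap as well.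

What follows is electronic energy at ωB97M-V/def2-TZVP on geometries from B3LYP-D3(BJ)/def2-SVP in the gas phase wherever nothing else is named, with each barrier counted from the reactant at its lowest located minimum. The blind forecast that the shift towards the group path would have the lower barrier holds: the barrier in electronic energy above the reactant at its lowest located minimum at ωB97M-V/def2-TZVP//B3LYP-D3(BJ)/def2-SVP in the gas phase on the shift to the remote carbon path, 21.7 kcal/mol, is higher than that on the shift towards the group path, 20.6 kcal/mol. On the size of the separation, the blind forecast of 2.0 kcal/mol for the gap by which the shift towards the group path would lie below the other, both barriers taken in electronic energy above the reactant at its lowest located minimum at ωB97M-V/def2-TZVP//B3LYP-D3(BJ)/def2-SVP in the gas phase, came out 0.9 kcal/mol too large, which counts as a hit.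

How far have the bonds moved at each saddle point? By bond order is meant the Wiberg bond order in the IAO basis, at B3LYP-D3(BJ)/def2-SVP. Take the new bond on the remote branch: C8-C1 has covered 42% of the way to its product bond order at the transition state of the shift to the remote carbon path. Turning to the branch towards the group, C8-C3 has covered 42% of the way to its product bond order at the transition state of the shift towards the group path. As for where each saddle point stands on its path, the transition state is central in both paths. For the remaining measures of progress, the two paths are about the same in the mean share of their change in bond order that the two forming and breaking bonds have made, the share of its change in bond order that C8-C5 has made and the synchronicity, all at the transition state.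

Now the two barriers can be placed side by side: the barrier in electronic energy above the reactant at its lowest located minimum at ωB97M-V/def2-TZVP//B3LYP-D3(BJ)/def2-SVP in the gas phase of the shift to the remote carbon path lies 1.1 kcal/mol above that of the shift towards the group path. The shift towards the group path is favoured over the shift to the remote carbon path, of the paths computed.

The two products can be compared as well: the reaction energy in electronic energy between the separate, relaxed molecules of the two sides at ωB97M-V/def2-TZVP//B3LYP-D3(BJ)/def2-SVP in the gas phase on the shift to the remote carbon path, -2.2 kcal/mol, is higher than that on the shift towards the group path, -4.7 kcal/mol. Finally, we can read the same two saddle points with the method that produced the geometries: the barrier in electronic energy above the reactant at its lowest located minimum at B3LYP-D3(BJ)/def2-SVP in the gas phase on the shift to the remote carbon path, 19.1 kcal/mol, is higher than that on the shift towards the group path, 17.5 kcal/mol.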